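`COc1ccccc1[C:3](=[O:6])[Si:7](C)(C)C`

The question is which bonds change in this step, between which atoms, and how high its barrier is.

The reacting carbon C3 carries a benzene ring and a trimethylsilyl group, and its third partner is O6, joined to it by a double bond: `COc1ccccc1[C:3](=[O:6])[Si:7](C)(C)C>>COc1ccccc1[C:3][O:6][Si:7](C)(C)C`. As drawn, from left to right, this step is a 1,2-shift of silicon from carbon to oxygen in an acylsilane.

Three atoms react: C3, O6 and Si7. In the reactant `COc1ccccc1[C:3](=[O:6])[Si:7](C)(C)C`, C3 has three neighbours: one ring carbon, O6 and Si7. O6 has C3 as its one neighbour, and it is the oxygen of the carbonyl group. Si7 bears three methyl groups, and C3 is its fourth substituent. The benzene ring has a second substituent, a methoxy group, on the ring carbon directly adjacent to the one that bears the carbonyl group, which places the two groups ortho to each other.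

One bond forms and one bond breaks, and a third changes its order. Si7-O6 forms. Si7-C3 breaks. C3-O6 drops to a single bond. The drawn structures show no change in the benzene ring, the methoxy group or the three methyl groups, and neither side carries a formal charge.

What is new in the product `COc1ccccc1[C:3][O:6][Si:7](C)(C)C` is the silicon-oxygen bond: O6 now bears C3 and Si7, and Si7 keeps its methyl groups. C3 now bears the ring and O6 and is drawn with these two bonds alone, as a carbene carbon.

Counted from the reactant at its lowest located minimum: electronic energies, gas phase, geometries from B3LYP-D3(BJ)/def2-SVP throughout. 0.0 kcal/mol: by so much this step's barrier moves from M06-2X/def2-TZVP, 31.1 kcal/mol, to ωB97M-V/def2-TZVP, 31.1 kcal/mol. That move has a median of -0.2 kcal/mol in its class (41 steps computed alike) and runs from -0.5 kcal/mol to 0.0 kcal/mol in eight of ten: this step lies at the upper edge of that span. A small median move, -0.2 kcal/mol: what counts on a next step of this class computed alike is the allowance, 0.3 kcal/mol around the barrier at M06-2X/def2-TZVP with the median added: it held in eight of ten or more of these steps. For this step the sum is 30.9 kcal/mol and the barrier at ωB97M-V/def2-TZVP 31.1 kcal/mol: 0.2 kcal/mol apart, within the allowance; with nothing added the two barriers lie 0.0 kcal/mol apart; this step is one of the 41 steps counted.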